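Read as drawn, the reaction `CC[N+:1](=[CH2:5])[O-:3].N#CC[N:6]=[CH2:2]>>CC[N:1]1[CH2:5][N:6](CC#N)[CH2:2][O:3]1` carries an ethyl group on N1 of the nitrone and a cyanomethyl group on N6 of the imine. The step drawn here, read from left to right, is a 1,3-dipolar cycloaddition of a nitrone to an imine.

The nitrone `[CH2:5]=[N+:1]([O-:3])CC` presents a chain of three reacting atoms: C5, a methylene end, is doubly bonded to N1, and N1 is singly bonded to O3. N1 bears the formal positive charge and O3 the formal negative charge. The imine `[CH2:2]=[N:6]CC#N` presents two reacting atoms: C2, also a methylene end, is doubly bonded to N6. N6 is joined to a methylene carbon that carries the cyano group, so the cyano group stands one carbon away from a reacting atom. C2 and C5 bear hydrogen atoms and no other substituent. The cyano group and the ethyl group are drawn alike on both sides of the arrow.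

Two bonds form: C5-N6 joins the methylene end of the nitrone to the imine nitrogen, and O3-C2 joins the nitrone oxygen to the methylene end of the imine. C5-N1 drops to a single bond, and N6-C2 drops to a single bond. N1-O3 is drawn single on both sides of the arrow. At the saddle point the reacting atoms form a ring of five atoms, and the transition state is endo.

The product `CC[N:1]1[CH2:5][N:6](CC#N)[CH2:2][O:3]1` holds a new saturated ring of five atoms, closed by C5-N6 and O3-C2. It bears no formal charges: N1 and N6 are neutral ring nitrogens that keep the ethyl and cyanomethyl groups, and C5 now links them.

Geometries from B3LYP-D3(BJ)/def2-SVP; on them electronic energies in the gas phase, barriers from the separated molecules. From B3LYP-D3(BJ)/def2-SVP to B3LYP-D3(BJ)/def2-TZVP this step's barrier goes from 2.3 kcal/mol to 6.9 kcal/mol: by +4.6 kcal/mol. Its class, 56 steps computed alike, has a median of +5.1 kcal/mol for that change, with eight of ten from +4.1 kcal/mol to +6.5 kcal/mol: this step lies inside that span. The barrier at B3LYP-D3(BJ)/def2-SVP with the class's median added came within 1.4 kcal/mol of the barrier at B3LYP-D3(BJ)/def2-TZVP in eight of ten or more of these steps: allow for as much on a next step of the class. For this step the sum is 7.4 kcal/mol and the barrier at B3LYP-D3(BJ)/def2-TZVP 6.9 kcal/mol: 0.5 kcal/mol apart, within the allowance; with nothing added the two barriers lie 4.6 kcal/mol apart; this step is one of the 56 steps counted.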